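Which bonds are made and which are lost in the step `O=C1CC[N+:2](=[CH2:4])[N-:6]1.CC(=O)OC[C:5]#[C:8]C>>CC(=O)OC[C:5]1=[C:8](C)[CH2:4][N:2]2CCC(=O)[N:6]21`, and what stands at each reacting atom on the two sides?

As drawn, from left to right, this step is a 1,3-dipolar cycloaddition of an azomethine imine to an alkyne.

C4-C8 and N6-C5 have to be made; these two bonds are new on the product side. What is gone is one bond from each of two multiple bonds: C4-N2 drops to a single bond, and C8-C5, triple in the alkyne, is double in the product.

The first reactant, `O=C1CC[N+:2](=[CH2:4])[N-:6]1`, is a five-membered ring holding two adjacent nitrogens, two methylene groups and a carbonyl carbon. N2 bears the positive formal charge and carries C4, an exocyclic methylene carbon, through its double bond. N6 bears the negative formal charge and is bonded to N2 and to the carbonyl carbon.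

The second reactant, `CC(=O)OC[C:5]#[C:8]C`, is an internal alkyne and an acetate ester. C5 carries the methylene group that leads to the ester oxygen, and C8 carries a methyl group.

The product, `CC(=O)OC[C:5]1=[C:8](C)[CH2:4][N:2]2CCC(=O)[N:6]21`, is a neutral bicycle of two five-membered rings that share the nitrogen-nitrogen bond. The new ring runs through N2, C4, C8, C5 and N6. In it, C4 is a methylene carbon between N2 and C8. C8 keeps its methyl group, C5 keeps its acetoxymethyl group, and N6 is bonded to C5, N2 and the carbonyl carbon.

The two levels differ in how the energy is computed, not in the structures: the geometries are those of B3LYP-D3(BJ)/def2-SVP; the comparison is of electronic energies in the gas phase; reaction energies are differences between the separate, relaxed molecules of the two sides.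

This step's reaction energy is -56.1 kcal/mol at M06-2X/def2-TZVP and -60.4 kcal/mol at ωB97M-V/def2-TZVP; the shift is -4.3 kcal/mol.

In this class, with 448 steps counted, the shift has a median of -3.5 kcal/mol, eight of ten from -4.1 kcal/mol to -2.6 kcal/mol; among those counted, this step lies under that span.

As to a further step of the class, take 3.5 kcal/mol off the value at M06-2X/def2-TZVP, and the result estimates that step's reaction energy at ωB97M-V/def2-TZVP, usually to within 0.9 kcal/mol (how far that span reaches from its median); such a margin covers the move from one level to the other and says nothing of the error left at the second.

This step by the rule: -56.1 kcal/mol less 3.5 kcal/mol comes to -59.6 kcal/mol; at ωB97M-V/def2-TZVP the calculation gives -60.4 kcal/mol, 0.8 kcal/mol away, inside the margin; without the median shift the two values lie 4.3 kcal/mol apart; since the margin is the span's longer side, a step beyond the end nearer the median can still lie inside it.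

How often such an estimate holds was counted on some computed cases of the class; for further cases it may hold less often.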